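`COC(=O)[N:6]=[N+:3]=[N-:9].CO[CH:4]=[CH2:8]`

Class, start with what sits on the reacting atoms. N6 of the azide carries the ester group, N3 stands in the middle of the nitrogen chain, and N9 is the other end with nothing on it. On the alkene, C4 carries a methoxy group and C8 is a methylene end.

Write the step out: `COC(=O)[N:6]=[N+:3]=[N-:9].CO[CH:4]=[CH2:8]>>COC(=O)[N:6]1[N:3]=[N:9][CH2:8][C@H:4]1OC`.

Which bonds must form? Two bonds form, N6-C4 and N9-C8, and a five-membered ring closes through N6, N3, N9, C8 and C4. C4-C8 drops to a single bond, and so does N6-N3.

As drawn, from left to right, this step is a 1,3-dipolar cycloaddition of an azide to an alkene.

Before you see any energy, ask what those groups should do. The forecaster reasoned that the ester group on N6 should draw electron density out of the azide. It reasoned that the methoxy group on C4 should push density onto C8. The forecaster concluded that this match should put the barrier below that of a plain alkyl azide on a plain alkene.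

And the whole step? The forecaster thought that two new single bonds in place of two double bonds should make it strongly favourable. It expected the closed ring and the loss of the azide unit to give part of that back. It expected a further gain from nitrogen and oxygen sharing C4.

Now fix your ground. The setting, unless another is named: electronic energy, ωB97M-V/def2-TZVP//B3LYP-D3(BJ)/def2-SVP, the gas phase, with a barrier measured from the separated molecules.

How high is the climb? The calculation gives a barrier of 17.7 kcal/mol at ωB97M-V/def2-TZVP//B3LYP-D3(BJ)/def2-SVP in the gas phase, in electronic energy, above the separated molecules.

The blind forecast of 16.0 kcal/mol for the barrier in electronic energy above the separated molecules at ωB97M-V/def2-TZVP//B3LYP-D3(BJ)/def2-SVP in the gas phase turned out 1.7 kcal/mol too low, which counts as a hit.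

One saddle point can carry several correct numbers, so which do you mean by the barrier? Keep the geometry and change the method. Level after level on the same structures (the saddle point and the minima on both sides, from B3LYP-D3(BJ)/def2-SVP), the barrier in electronic energy above the separated molecules in the gas phase reads 9.9 kcal/mol at B3LYP-D3(BJ)/def2-SVP, 10.2 kcal/mol at PBE0-D3(BJ)/def2-SVP, 18.9 kcal/mol at ωB97X-D/def2-TZVP and 17.7 kcal/mol at ωB97M-V/def2-TZVP.

How far does each method move from the one that made the geometry? With B3LYP-D3(BJ)/def2-SVP as the reference, PBE0-D3(BJ)/def2-SVP//B3LYP-D3(BJ)/def2-SVP moves the barrier, counted from the separated molecules, by no more than 0.3 kcal/mol, in electronic energy in the gas phase: the two values count as about the same. With B3LYP-D3(BJ)/def2-SVP as the reference, ωB97X-D/def2-TZVP//B3LYP-D3(BJ)/def2-SVP gives a barrier, counted from the separated molecules, that is 9.0 kcal/mol higher, in electronic energy in the gas phase.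

Last comes the medium. At B3LYP-D3(BJ)/def2-SVP, in electronic energy, a conductor-like polarizable continuum model of acetonitrile in place of the gas phase moves the barrier, counted from the separated molecules, by 0.7 kcal/mol: the two values count as about the same. With the second solvent, at B3LYP-D3(BJ)/def2-SVP, in electronic energy, a conductor-like polarizable continuum model of toluene in place of the gas phase moves the barrier, counted from the separated molecules, by 0.5 kcal/mol: the two values count as about the same. And with a second model of that solvent, at B3LYP-D3(BJ)/def2-SVP, in electronic energy, the SMD (solvation model based on density) continuum model of toluene in place of the gas phase lowers the barrier, counted from the separated molecules, by 1.1 kcal/mol.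

Where does the step lead?

The path ends with a reaction energy of -22.6 kcal/mol at B3LYP-D3(BJ)/def2-SVP in the gas phase, in electronic energy, between the minima at the two ends of the path.

You also get a reaction energy of -28.2 kcal/mol at ωB97M-V/def2-TZVP//B3LYP-D3(BJ)/def2-SVP in the gas phase, in electronic energy, between the minima at the two ends of the path.

The step delivers a reaction energy of -31.1 kcal/mol at ωB97M-V/def2-TZVP//B3LYP-D3(BJ)/def2-SVP in the gas phase, in electronic energy, between the separate, relaxed molecules of the two sides.

The blind forecast of -30.0 kcal/mol for the reaction energy in electronic energy between the separate, relaxed molecules of the two sides at ωB97M-V/def2-TZVP//B3LYP-D3(BJ)/def2-SVP in the gas phase turned out 1.1 kcal/mol too high, which counts as a hit.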